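Start with what sits where in `C[C:8](=O)[C@@:5]1(C)[CH:7]=[CH:1][C:3](C)=[CH:9]1>>C[C:8](=O)[C@@H:7]1[C:5](C)=[CH:9][C:3](C)=[CH:1]1`: C5 carries an acetyl group and a methyl group, while each of its ring neighbours, C7 and C9, carries one hydrogen. As drawn, from left to right, this step is a [1,5]-sigmatropic shift of an acyl group around a cyclopentadiene ring.

Reactant first, for my own reference. The ring has five carbons, in the order C5, C7, C1, C3, C9. C5 is its one saturated carbon. The two ring double bonds are C7-C1 and C3-C9, joined by the single bond C1-C3. C3 bears another methyl group, and C1 bears one hydrogen. The acetyl group is bonded to the ring through its carbonyl carbon C8, and C8 keeps its oxygen and its methyl group throughout.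

Six bonds change in this step: one forms, one breaks, and four change order. C8-C5 breaks and C8-C7 forms, so the acetyl group passes from C5 to the adjacent ring carbon C7. No hydrogen moves, and C7 keeps the one it started with. C7-C1 drops to a single bond, and so does C3-C9. C5-C9 rises to a double bond, and so does C1-C3.

What is new in the product: C7 is now the saturated ring carbon, bearing the acetyl group and its hydrogen, and it is the stereocentre as drawn. C5 has only its methyl group left outside the ring and is part of a ring double bond.

Gas phase, electronic energies, barriers from the reactant at its lowest located minimum; the geometries come from B3LYP-D3(BJ)/def2-SVP. This step's barrier is 28.7 kcal/mol at M06-2X/def2-TZVP and 30.2 kcal/mol at ωB97M-V/def2-TZVP: it moves by +1.5 kcal/mol. Its class, 60 steps computed alike, has a median of +1.5 kcal/mol for that change, with eight of ten from +1.1 kcal/mol to +1.9 kcal/mol: this step lies inside that span. The barrier at M06-2X/def2-TZVP with the class's median added came within 0.4 kcal/mol of the barrier at ωB97M-V/def2-TZVP in eight of ten or more of these steps: allow for as much on a next step of the class. For this step the sum is 30.2 kcal/mol and the barrier at ωB97M-V/def2-TZVP 30.2 kcal/mol: 0.0 kcal/mol apart, within the allowance.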